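At the saddle point of the step `[CH:5]#[N+:9][O-:3].CC(C)(C)[C:4]#[CH:8]>>CC(C)(C)[c:4]1[o:3][n:9][cH:5][cH:8]1`, the bonds change in a ring of five reacting atoms: C5, N9, O3, C4 and C8. The step drawn here, read from left to right, is a 1,3-dipolar cycloaddition of a nitrile oxide to an alkyne. The left-hand partner `[CH:5]#[N+:9][O-:3]` is a chain of three heavy atoms: C5 carries one hydrogen and a triple bond to N9, N9 bears a formal positive charge, and O3, singly bonded to N9, bears a formal negative charge. The other partner `[CH:8]#[C:4]C(C)(C)C` has a carbon-carbon triple bond between C4 and C8; C4 carries the tert-butyl group and C8 carries one hydrogen. Two bonds form, C5-C8 and O3-C4. In the product `CC(C)(C)[c:4]1[cH:8][cH:5][n:9][o:3]1`, a ring of five atoms, O3 stands beside N9, the tert-butyl group sits on C4 next to O3, and C5 and C8 each keep their hydrogen.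

The saddle point and the minima on both sides were optimised at B3LYP-D3(BJ)/def2-SVP; every other level named here is a single point on those geometries. How high is the barrier of this step, and how far does the number differ from level to level? What does the dispersion term do to it, and what happens to it at ωB97X-D/def2-TZVP?

Throughout, unless something else is named, barriers are counted from the separated molecules and given in electronic energy, in the gas phase, at B3LYP-D3(BJ)/def2-SVP. The shifts come ahead of the barriers themselves. Dispersion is the opening question: at B3LYP-D3(BJ)/def2-SVP, in electronic energy, the D3(BJ) dispersion term lowers the barrier, counted from the separated molecules, by 4.8 kcal/mol. For the remaining level, with B3LYP-D3(BJ)/def2-SVP as the reference, ωB97X-D/def2-TZVP//B3LYP-D3(BJ)/def2-SVP gives a barrier, counted from the separated molecules, that is 6.6 kcal/mol higher, in electronic energy in the gas phase. Next come the barriers themselves, level by level: with the saddle point and the minima on both sides kept as optimised at B3LYP-D3(BJ)/def2-SVP, the barrier in electronic energy above the separated molecules in the gas phase comes to 10.1 kcal/mol at B3LYP-D3(BJ)/def2-SVP, 14.9 kcal/mol at B3LYP/def2-SVP and 16.7 kcal/mol at ωB97X-D/def2-TZVP.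

One question remains, on the two ends of the path: how far does the product side lie from the reactant side? The calculation gives a reaction energy that comes to -84.1 kcal/mol between the separate, relaxed molecules of the two sides, in electronic energy at B3LYP-D3(BJ)/def2-SVP in the gas phase. In the same order, the next value is a reaction energy that comes to -79.3 kcal/mol between the separate, relaxed molecules of the two sides, in electronic energy at B3LYP/def2-SVP//B3LYP-D3(BJ)/def2-SVP in the gas phase. The closing value is a reaction energy that comes to -84.4 kcal/mol between the separate, relaxed molecules of the two sides, in electronic energy at ωB97X-D/def2-TZVP//B3LYP-D3(BJ)/def2-SVP in the gas phase.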